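`[Cl:4][C:6][Cl:2].CC(C)(C)[C:3]#[CH:5]>>CC(C)(C)[C:3]1=[CH:5][C:6]1([Cl:4])[Cl:2]`

`[Cl:4][C:6][Cl:2].[CH:5]#[CH:3]>>[Cl:4][C:6]1([Cl:2])[CH:5]=[CH:3]1`

One class holds both reactions shown: taken from left to right as drawn, either one is an addition of a singlet carbene to an alkyne (a cyclopropene forms).

The tert-butyl member and the hydrogen member start from the same carbene: C6 carrying two chlorine atoms. In both, that carbene stands on the left-hand side beside an alkyne with its triple bond between C3 and C5, and the right-hand side holds one molecule, a three-membered ring of C3, C5 and C6 with both chlorine atoms on C6. The right-hand side has two bonds that the left-hand side lacks, C6-C5 and C6-C3. No bond is gone: C5-C3, triple on the left, stands as a double bond on the right. The one group that is changed sits on C3: a tert-butyl group in the tert-butyl member, a hydrogen atom in the hydrogen member. On each side it stands directly on C3, an atom whose bonds change, in the alkyne as in the ring.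

Neither kind of energy has structures of its own: structures and harmonic frequencies are those of B3LYP-D3(BJ)/def2-SVP; neither the level nor the medium changes: each number is a reaction energy at B3LYP-D3(BJ)/def2-SVP in the gas phase; both reaction energies are defined alike: the difference between the separate, relaxed molecules of the two sides, with the left-hand side subtracted; lower means further towards the negative; at 1.0 kcal/mol or less apart, two reaction energies are too close to call; in the free energies the temperature is 298.15 K and each molecule is an ideal gas at 1 atm; two molecules end as one in both reactions: translation and rotation are given up for vibration, a loss of entropy that the free energy counts and the electronic energy does not.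

In electronic energy, -74.3 kcal/mol is computed as the reaction energy of the tert-butyl member, -69.8 kcal/mol as that of the hydrogen member, so that the tert-butyl member lies 4.5 kcal/mol lower.

In free energy the tert-butyl member shows a reaction energy of -59.5 kcal/mol, the hydrogen member one of -55.5 kcal/mol; the difference comes to 4.0 kcal/mol, and the lower value belongs to the tert-butyl member.

The hydrogen member's reaction energy less the tert-butyl member's equals the energy of an exchange on paper, in which the hydrogen member's reaction runs forwards and the tert-butyl member's backwards.

The tert-butyl member's reaction energy shifts by +14.8 kcal/mol between electronic energy and free energy; the hydrogen member's shifts by +14.3 kcal/mol; with its sign, the difference is +4.5 kcal/mol before and +4.0 kcal/mol after the change, 0.5 kcal/mol apart.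

For 249 counted pairs from 147 reactions of the class, signs aside, the median is 15.8 kcal/mol for a reaction energy's shift and 0.4 kcal/mol for a difference's change, and 0.8 kcal/mol bounds the change in eight pairs out of ten; ranking is possible in electronic energy for 101 pairs: in free energy the ranking comes out the same in 63, opposite in none, too close to call in 38; this pair was itself counted for the class.

Looking ahead to the next pair of this class, the difference in electronic energy serves as the estimate in free energy, to within 0.8 kcal/mol eight times out of ten; the lower member stays the lower in 63 of 101 pairs that can be ranked; single reaction energies are shifted at least twice as much, 15.8 kcal/mol against 0.4 kcal/mol in the median; what is measured is the change of the kind of energy, not the error of the harmonic treatment.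

This pair: a change of 0.5 kcal/mol in the difference, within the 0.8 kcal/mol that covers eight pairs in ten; in electronic energy as in free energy, the lower reaction energy belongs to the tert-butyl member.

How often such an estimate holds was counted on some computed cases of the class; for further cases it may hold less often.

B3LYP-D3(BJ)/def2-SVP puts the electronic reaction energies too low: on the same geometries ωB97M-V/def2-TZVP gives -68.4 kcal/mol for the tert-butyl member and -64.9 kcal/mol for the hydrogen member.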